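Let us begin with the ring of atoms in which the bonds change, and for that we write the step on the board: `CC[N:6]=[N+:3]=[N-:9].CCC[C:8]#[C:4]C>>CCC[c:8]1[n:6](CC)[n:3][n:9][c:4]1C`. On the left, the ethyl group stands on N6, N3 sits in the middle of the nitrogen chain, and N9 is its terminal atom. The other molecule carries a propyl group on C8 and a methyl group on C4. Reading across to the right, we see that N6-C8 forms and N9-C4 forms. At the saddle point the reacting atoms N6, N3, N9, C4 and C8 form a ring of five atoms.

As drawn, from left to right, this step is a 1,3-dipolar cycloaddition of an azide to an alkyne.

The saddle point and the minima on both sides are optimised at B3LYP-D3(BJ)/def2-SVP, and every other level we use is a single point on those structures. What happens to the barrier when we keep the structures and change the level? How high does it stand at each level? And what becomes of the reaction energy? To fix our terms, unless something else is named, an energy here is an electronic energy at B3LYP-D3(BJ)/def2-SVP in the gas phase and a barrier is counted from the separated molecules.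

We go through the levels in the order their names suggest, and we begin with the pair that share a basis set. With B3LYP-D3(BJ)/def2-SVP as the reference, B3LYP/6-31G(d)//B3LYP-D3(BJ)/def2-SVP gives a barrier, counted from the separated molecules, that is 6.1 kcal/mol higher, in electronic energy in the gas phase. For the second member of that pair, with B3LYP-D3(BJ)/def2-SVP as the reference, B3LYP-D3(BJ)/6-31G(d)//B3LYP-D3(BJ)/def2-SVP moves the barrier, counted from the separated molecules, by no more than 0.9 kcal/mol, in electronic energy in the gas phase: the two values count as about the same.

The remaining three levels share another basis set and differ in the functional. Staying with the functional of the structures, with B3LYP-D3(BJ)/def2-SVP as the reference, B3LYP-D3(BJ)/def2-TZVP//B3LYP-D3(BJ)/def2-SVP gives a barrier, counted from the separated molecules, that is 3.8 kcal/mol higher, in electronic energy in the gas phase. Turning to the second functional on that basis set, with B3LYP-D3(BJ)/def2-SVP as the reference, PBE0-D3(BJ)/def2-TZVP//B3LYP-D3(BJ)/def2-SVP gives a barrier, counted from the separated molecules, that is 3.4 kcal/mol higher, in electronic energy in the gas phase. And for the third, with B3LYP-D3(BJ)/def2-SVP as the reference, ωB97X-D/def2-TZVP//B3LYP-D3(BJ)/def2-SVP gives a barrier, counted from the separated molecules, that is 7.7 kcal/mol higher, in electronic energy in the gas phase.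

Now we write up the barriers themselves, in that same order, with the level of the structures at the head. Keeping the structures of the saddle point and of the minima on both sides as B3LYP-D3(BJ)/def2-SVP gave them, the barrier in electronic energy above the separated molecules in the gas phase is 15.4 kcal/mol at B3LYP-D3(BJ)/def2-SVP, 21.5 kcal/mol at B3LYP/6-31G(d), 14.5 kcal/mol at B3LYP-D3(BJ)/6-31G(d), 19.2 kcal/mol at B3LYP-D3(BJ)/def2-TZVP, 18.8 kcal/mol at PBE0-D3(BJ)/def2-TZVP and 23.1 kcal/mol at ωB97X-D/def2-TZVP.

Then we turn to the two ends of the step, the separate starting molecules and the product with its drawn ring of five atoms. What does each level give for the energy between them? Our reference entry on the board is a reaction energy of -73.5 kcal/mol between the separate, relaxed molecules of the two sides, in electronic energy at B3LYP-D3(BJ)/def2-SVP in the gas phase. The pair that share a basis set opens with a reaction energy of -66.2 kcal/mol between the separate, relaxed molecules of the two sides, in electronic energy at B3LYP/6-31G(d)//B3LYP-D3(BJ)/def2-SVP in the gas phase. Its second member gives a reaction energy of -74.5 kcal/mol between the separate, relaxed molecules of the two sides, in electronic energy at B3LYP-D3(BJ)/6-31G(d)//B3LYP-D3(BJ)/def2-SVP in the gas phase. On the other basis set we write down a reaction energy of -65.6 kcal/mol between the separate, relaxed molecules of the two sides, in electronic energy at B3LYP-D3(BJ)/def2-TZVP//B3LYP-D3(BJ)/def2-SVP in the gas phase. Beside it goes a reaction energy of -76.2 kcal/mol between the separate, relaxed molecules of the two sides, in electronic energy at PBE0-D3(BJ)/def2-TZVP//B3LYP-D3(BJ)/def2-SVP in the gas phase. The last entry on the board is a reaction energy of -73.5 kcal/mol between the separate, relaxed molecules of the two sides, in electronic energy at ωB97X-D/def2-TZVP//B3LYP-D3(BJ)/def2-SVP in the gas phase.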